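In `c1co[c:1]([CH-:7][O:4][CH2:8][CH:3]=[CH2:9])n1>>c1co[c:1]([C@@H:7]([CH2:9][CH:3]=[CH2:8])[O-:4])n1` two bonds have to be dealt with outright: C9-C7 forms and C8-O4 breaks. Walk along the reactant, `[CH2:9]=[CH:3][CH2:8][O:4][CH-:7][c:1]1ncco1`, to see where they are. C7 is the carbon with the negative charge as drawn. It bears one hydrogen and has two further neighbours: C1, the oxazole ring carbon between the ring oxygen and the ring nitrogen, and O4, the ether oxygen. On the other side of O4 comes the allyl group. C8 is its methylene end, bonded to O4; C3 is the middle carbon; C9 is the terminal alkene carbon, joined to C3 by the double bond.

So the reactant is an allyl ether with a negative charge on the carbon next to oxygen, and the oxazole ring is attached to that same carbon. Count along the chain from the charged carbon: C7, O4, C8, C3, C9. The two ends of that five-atom chain are the atoms that have to be joined. Joining them gives the allyl group a new point of attachment, so the alkene has to shift as well: C3-C8 rises to a double bond and C9-C3 drops to a single bond. Once C8-O4 breaks, O4 keeps one bond, to C7, and bears the negative charge as drawn.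

That gives the product, `[CH2:8]=[CH:3][CH2:9][C@@H:7]([O-:4])[c:1]1ncco1`, a homoallylic alkoxide. Read the allyl group there and it has been turned end for end. C9, the alkene terminus of the reactant, is now the methylene carbon on C7, and C8, which held the oxygen, is now the alkene terminus. C7 carries four different groups in the product as drawn: a hydrogen, O4, the oxazole ring and the new allyl chain. For a synthetic chemist, the whole change is one carbon-carbon bond made at the expense of one carbon-oxygen bond. All of this is one step, and its transition state holds a five-membered ring of C7, O4, C8, C3 and C9, with C1 outside it. How high is that step?

No structure was relaxed in a solvent: each number there rests on single points at the gas-phase geometries and is set against the gas phase; energies are electronic, at B3LYP-D3(BJ)/def2-SVP, the barrier counted from the minimum at the reactant end of the path; 0.5 kcal/mol or less counts as about the same. For the passage of the allyl group from O4 to C7, the calculation finds a barrier of 4.0 kcal/mol in the gas phase. In the conductor-like model acetonitrile raises the barrier by 3.0 kcal/mol and toluene raises it by 1.6 kcal/mol. In SMD acetonitrile raises the barrier by 3.2 kcal/mol and toluene raises it by 1.1 kcal/mol. For each solvent the two continuum models, the conductor-like one and SMD, give barriers within 0.5 kcal/mol of each other. The charges are IAO charges. The six labelled atoms are C7, O4, C8, C3 and C9 of the allyl ether chain and C1 of the oxazole ring; at them C9-C7 forms, C8-O4 breaks, C3-C8 rises to a double bond and C9-C3 drops to a single bond. The labelled atoms bear 0.12 e more charge, whatever its sign, at the transition state than at the reactant end of the path. Of every 100 steps computed alike whose labelled atoms bear over 0.10 e more charge, signs aside, at the transition state, acetonitrile in the conductor-like model lowers the barrier in 64, leaves it about the same in 21 and raises it in 15: this step is one of the 15 with the higher barrier; in SMD acetonitrile raises this step's barrier.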